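Start with the structures as drawn: `CO[C:2]1=[CH:3][CH:6]=[CH:9]C1.c1coc([CH:1]=[O:8])n1>>CO[C@@:2]12C[C@@H:9]([CH:6]=[CH:3]1)[C@@H:1](c1ncco1)[O:8]2`. A methoxy group sits on C2, at one end of the chain C2, C3, C6, C9 in the five-membered ring, and the other end, C9, bears one hydrogen. An oxazole ring sits on C1, the carbon of the carbonyl group, and O8 is the oxygen of that group.

What must change? C9-C1 forms and C2-O8 forms. C1-O8 drops to a single bond, C9-C6 drops to a single bond, C3-C2 drops to a single bond, and C6-C3 rises to a double bond. The step drawn here, read from left to right, is a hetero-Diels-Alder reaction of a diene with a heterodienophile. At the saddle point the reacting atoms form a ring of six atoms, in the endo arrangement.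

What could a forecaster say from the structures alone? The forecaster reasoned that the methoxy group would raise electron density at C9. It also reasoned that the oxazole ring would make C1 more electrophilic. With the two molecules matched this way, the barrier should sit below that of an unactivated carbonyl compound. The forecaster judged that trading a carbon-oxygen double bond for two single bonds would bring less net gain than an all-carbon cycloaddition. The product should still lie moderately below the starting molecules in electronic energy.

Before any of this can be tested, one has to ask which energy is meant: unless the sentence names something else, read every energy as electronic energy at ωB97M-V/def2-TZVP on geometries from B3LYP-D3(BJ)/def2-SVP in the gas phase and every barrier as measured from the separated molecules.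

How high, on that footing, is the saddle point? The calculation arrives at a barrier that comes to 9.9 kcal/mol above the separated molecules, in electronic energy at ωB97M-V/def2-TZVP//B3LYP-D3(BJ)/def2-SVP in the gas phase. The blind forecast of 16.0 kcal/mol for the barrier in electronic energy above the separated molecules at ωB97M-V/def2-TZVP//B3LYP-D3(BJ)/def2-SVP in the gas phase proved 6.1 kcal/mol too high.

One number from one method invites the next question: how far does it move when the method changes and the geometries stay as they are? With the saddle point and the minima on both sides kept as optimised at B3LYP-D3(BJ)/def2-SVP, the barrier in electronic energy above the separated molecules in the gas phase comes to 8.4 kcal/mol at B3LYP-D3(BJ)/def2-SVP, 11.8 kcal/mol at B3LYP-D3(BJ)/def2-TZVP, 11.3 kcal/mol at ωB97X-D/6-311+G(d,p), 9.8 kcal/mol at ωB97X-D/def2-SVP and 9.9 kcal/mol at ωB97M-V/def2-TZVP. Against the geometry's own level, three shifts can be stated, so take them in turn. In electronic energy in the gas phase, the change from B3LYP-D3(BJ)/def2-SVP to ωB97X-D/def2-SVP//B3LYP-D3(BJ)/def2-SVP raises the barrier, counted from the separated molecules, by 1.4 kcal/mol. Next, in electronic energy in the gas phase, the change from B3LYP-D3(BJ)/def2-SVP to ωB97X-D/6-311+G(d,p)//B3LYP-D3(BJ)/def2-SVP raises the barrier, counted from the separated molecules, by 2.9 kcal/mol. Last, in electronic energy in the gas phase, the change from B3LYP-D3(BJ)/def2-SVP to B3LYP-D3(BJ)/def2-TZVP//B3LYP-D3(BJ)/def2-SVP raises the barrier, counted from the separated molecules, by 3.4 kcal/mol.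

What remains to be known is where the step leads. The path closes with a reaction energy that comes to -8.2 kcal/mol between the minima at the two ends of the path, in electronic energy at ωB97M-V/def2-TZVP//B3LYP-D3(BJ)/def2-SVP in the gas phase. The same path has a reaction energy that comes to -1.1 kcal/mol between the minima at the two ends of the path, in electronic energy at B3LYP-D3(BJ)/def2-SVP in the gas phase. The two sides have a reaction energy that comes to -15.1 kcal/mol between the separate, relaxed molecules of the two sides, in electronic energy at ωB97M-V/def2-TZVP//B3LYP-D3(BJ)/def2-SVP in the gas phase. The blind forecast of -14.0 kcal/mol for the reaction energy in electronic energy between the separate, relaxed molecules of the two sides at ωB97M-V/def2-TZVP//B3LYP-D3(BJ)/def2-SVP in the gas phase proved 1.1 kcal/mol too high, which counts as a hit.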